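`N#Cc1cccc(/[C:6](=[CH:4]/[CH:2]=[CH2:7])[CH:1]=[CH2:8])c1>>N#Cc1cccc([C:6]2=[CH:1][CH2:8][CH2:7][CH:2]=[CH:4]2)c1`

`c1ccc(O/[C:6](=[CH:4]/[CH:2]=[CH2:7])[CH:1]=[CH2:8])cc1>>c1ccc(O[C:6]2=[CH:1][CH2:8][CH2:7][CH:2]=[CH:4]2)cc1`

The two reactions shown share their class: either one, taken from left to right as drawn, is a 6 pi electrocyclic ring closure.

The single change between the 3-cyanophenyl member and the phenoxy member is the group on C6: the 3-cyanophenyl member carries a 3-cyanophenyl ring there, joined through a ring carbon, and the phenoxy member carries a phenoxy group, joined through its oxygen. On the left-hand side of each reaction stands an open chain of six carbons, running C8, C1, C6, C4, C2, C7, with double bonds at C1-C8, C4-C6 and C2-C7. On the right-hand side of each stands a six-membered carbon ring with two double bonds. One new bond closes that ring: C7-C8 forms between the two methylene ends of the chain. C7-C2, C1-C8 and C4-C6 each drop to a single bond, and C2-C4 and C6-C1 each rise to a double bond. The changed group sits on C6 on both sides, directly on an atom whose bonds change. Neither end of the new bond carries it: C1 stands between C6 and C8, and C4 and C2 stand between C6 and C7.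

The same structures, those optimised at B3LYP-D3(BJ)/def2-SVP, are used at both levels; only the level changes; the reaction energies stay electronic and in the gas phase; a difference of 1.0 kcal/mol or less is too close to call; above that, the lower reaction energy is the more negative or less positive one; both reaction energies are defined alike: the difference between the reactant and the product, each at its lowest located minimum, with the left-hand side subtracted.

The reaction energies at M06-2X/def2-TZVP are -19.4 kcal/mol (the 3-cyanophenyl member) and -18.1 kcal/mol (the phenoxy member); the difference comes to 1.3 kcal/mol, and the lower value belongs to the 3-cyanophenyl member.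

The 3-cyanophenyl member's reaction energy at ωB97M-V/def2-TZVP amounts to -21.0 kcal/mol, the phenoxy member's to -19.7 kcal/mol: a difference of 1.3 kcal/mol, and the 3-cyanophenyl member lies lower.

The phenoxy member's reaction energy less the 3-cyanophenyl member's equals the energy of an exchange on paper, in which the phenoxy member's reaction runs forwards and the 3-cyanophenyl member's backwards.

From M06-2X/def2-TZVP to ωB97M-V/def2-TZVP, -1.6 kcal/mol is the shift of the 3-cyanophenyl member's reaction energy and -1.6 kcal/mol that of the phenoxy member's; the difference is +1.3 kcal/mol both times: unchanged to the tenth.

The count for this class covers 108 pairs built from 88 reactions: this change of level shifts a reaction energy by 1.6 kcal/mol and the difference within a pair by 0.3 kcal/mol, median sizes; in eight pairs out of ten the difference changes by at most 0.5 kcal/mol; ranking is possible at M06-2X/def2-TZVP for 57 pairs: at ωB97M-V/def2-TZVP the ranking comes out the same in 46, opposite in none, too close to call in 11; that count includes this pair.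

If the pair is a new one of this class, the difference at M06-2X/def2-TZVP serves as the estimate at ωB97M-V/def2-TZVP, to within 0.5 kcal/mol eight times out of ten; in 46 of the 57 ranked pairs the lower member stays the same; the 0.3 kcal/mol of a difference compares with 1.6 kcal/mol for a reaction energy on its own: at least double; the accuracy of either level is not what these counts test.

In this pair the difference is the same to the tenth at both settings, within the rule's 0.5 kcal/mol; and the 3-cyanophenyl member keeps the lower reaction energy from M06-2X/def2-TZVP to ωB97M-V/def2-TZVP.

How often such an estimate holds was counted on some computed cases of the class; for further cases it may hold less often.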